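`FC(F)(F)OC[C@@:5]1([Cl:9])[N:4]=[N:1]1`

Notes to self: start at C5 and what hangs on it. C5 is the one carbon in the reactant's ring, and outside that ring it carries a chlorine, Cl9, and a methylene group. The methylene runs on to an oxygen, and that oxygen bears a trifluoromethyl group. Counting outward from C5, the oxygen stands two bonds away and each of the three fluorines four bonds away. The ring has three members: one carbon and two nitrogens, with a double bond between the nitrogens. N4 and N1 carry no substituent of their own, and nothing on the drawing bears a formal charge.

The step as drawn: `FC(F)(F)OC[C@@:5]1([Cl:9])[N:4]=[N:1]1>>FC(F)(F)OC[C:5][Cl:9].[N:4]#[N:1]`.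

As drawn, from left to right, this step is a loss of dinitrogen from a diazirine to a carbene.

One molecule goes in and two come out. C5 holds four bonds in the reactant: to N4, to N1, to Cl9 and to the methylene carbon. The two bonds to nitrogen are the ones that go: C5-N4 breaks, and C5-N1 breaks in the same step. No new bond between separate atoms appears anywhere on the list of changes. No hydrogen moves, and the methylene, the oxygen and the trifluoromethyl group stand as they were on both sides of the arrow. Cl9 is attached to C5 on both sides as well.

What is new on the right: the ring is gone, N4-N1 rises to a triple bond in the free molecule `N#N`, and in `FC(F)(F)OC[C:5][Cl:9]` C5 now bears two substituents, Cl9 and the methylene carbon.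

The geometries come from B3LYP-D3(BJ)/def2-SVP; the barriers, electronic energies in the gas phase, count from the reactant at its lowest located minimum.

The barrier of this step: 32.3 kcal/mol at B3LYP/def2-SVP; 31.8 kcal/mol at B3LYP-D3(BJ)/def2-SVP; the move, -0.5 kcal/mol.

The 56 steps of its class computed alike show -0.2 kcal/mol in the median for that change, eight of ten between -0.9 kcal/mol and +0.7 kcal/mol: this step lies inside that span.

A small median move, -0.2 kcal/mol: what counts on a next step of this class computed alike is the allowance, 0.9 kcal/mol around the barrier at B3LYP/def2-SVP with the median added: it held in eight of ten or more of these steps.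

On this step itself 32.3 kcal/mol with the median added gives 32.1 kcal/mol, 0.3 kcal/mol from the 31.8 kcal/mol at B3LYP-D3(BJ)/def2-SVP: within that allowance; with nothing added the two barriers lie 0.5 kcal/mol apart; this step is itself among the 56 steps counted.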